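The question is which bonds change in `O=[C:5]=[CH:4]Cl.FC(F)[CH:8]=[O:2]>>O=[C:5]1[C@H:4](Cl)[C@@H:8](C(F)F)[O:2]1` and how high the barrier of this step is.

The bonds to be made are C4-C8 and C5-O2: C4-C8 forms and C5-O2 forms. No bond breaks outright: C4-C5 drops to a single bond, and C8-O2 drops to a single bond.

Now the partners as drawn. In the ketene, C5 stands between two double bonds, one to its oxygen and one to C4, and C4 carries the chlorine and one hydrogen. In the aldehyde, C8 is double-bonded to O2 and carries one hydrogen and the difluoromethyl group. Each partner thus brings one double bond to the new connections: C4-C5 from the ketene and C8-O2 from the aldehyde. The double bond from C5 to the ketene oxygen stays as drawn and becomes the carbonyl group of the product.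

The product as drawn is a beta-lactone, a four-membered ring of three carbons and one oxygen, with the carbonyl carbon bonded to the ring oxygen.

A count of the bonds at each atom checks this. C5 has two double bonds in the ketene; in the product it has one double bond to oxygen and single bonds to C4 and O2. C4 has single bonds to C5, C8, the chlorine and its hydrogen. C8 has single bonds to O2, C4, the difluoromethyl carbon and its hydrogen. O2 has two single bonds, to C8 and C5. No atom is lost and no hydrogen changes its carbon. C4 and C8 are both stereocentres in the product, each drawn with a defined configuration.

How high is the barrier to joining the two partners?

Energies are electronic, at B3LYP-D3(BJ)/def2-SVP; the barrier is counted from the complex of the two partners; each number in a solvent rests on single points at the gas-phase geometries and is set against the gas phase; 0.5 kcal/mol or less counts as about the same. The calculation gives a barrier of 16.2 kcal/mol in the gas phase. Acetonitrile raises the barrier by 0.7 kcal/mol in the conductor-like model and raises it by 0.4 kcal/mol in SMD: the second counts as about the same as in the gas phase. Toluene raises the barrier by 0.4 kcal/mol in the conductor-like model and raises it by 0.2 kcal/mol in SMD: both count as about the same as in the gas phase. In the conductor-like model the barrier comes out about the same in acetonitrile and in toluene: 0.3 kcal/mol apart. Charges are IAO charges. The labelled atoms are C4 and C5 of the ketene and C8 and O2 of the aldehyde: C4-C8 forms, C5-O2 forms, C4-C5 drops to a single bond and C8-O2 drops to a single bond. At the transition state the labelled atoms bear about as much charge, signs aside, as at the reactant end of the path. In every 100 steps computed alike whose labelled atoms bear about as much charge, signs aside, at the transition state, acetonitrile in the conductor-like model lowers the barrier in 51, raises it in 16 and leaves it about the same in 33: this step belongs to the 16 with the higher barrier; in SMD acetonitrile leaves this step's barrier about the same.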